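How close can somebody come to this transition state from the structures alone?

Let us begin with what the forecaster could see, and what not. It could see the structures, the bonds that change, the level, the medium and the question asked; it could see no number of the calculation. You should start from the same place. The step as drawn is `CC[N+:9](=[CH2:3])[O-:5].O=[N+]([O-])/[CH:6]=[CH:7]/C(F)(F)F>>CC[N:9]1[CH2:3][C@@H:6]([N+](=O)[O-])[C@H:7](C(F)(F)F)[O:5]1`.

As drawn, from left to right, this step is a 1,3-dipolar cycloaddition of a nitrone to an alkene.

Partner A is `[CH2:3]=[N+:9]([O-:5])CC`, which bears C3, O5 and N9, and partner B is `O=[N+]([O-])/[CH:6]=[CH:7]/C(F)(F)F`, which bears C6 and C7.

Read the drawing slowly. Partner A has an ethyl group on N9, a double bond from N9 to C3, and O5 on that same nitrogen. N9 bears the formal positive charge and O5 the formal negative one. Partner B has a double bond between C6 and C7, with the nitro group on C6 and the trifluoromethyl group on C7. Two bonds form, C3-C6 and O5-C7, and the product holds a ring of five atoms: N9, C3, C6, C7 and O5. In that ring C3-N9 drops to a single bond, and C6-C7 drops to a single bond.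

Now for the forecast. The forecaster reasoned that partner A should be compact and electron-rich. It judged partner B to be very electron-poor. The forecaster expected charge to flow from partner A into partner B, and it expected this match to give a low-lying transition state. It reasoned that O5 would be the most nucleophilic end of partner A. It reasoned that C7 would be the most electrophilic carbon of partner B, since bonding there should push electron density onto C6. The forecaster concluded that O5-C7 would be the shorter forming bond at the transition state, and that C3-C6 would stay longer. It reasoned that part of the entropy loss would already be paid in the complex of the two partners, and that the electronic part of the barrier should be modest. The forecaster concluded that the transition state should lie early, with the ring far from closed.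

Let us turn to the calculation. The path has a single stage. The transition state here is the exo one, and it carries a single imaginary frequency of 338i cm-1. Along that motion, C3-C6 makes up 64% of the stretching of the two forming bonds in the imaginary mode, and O5-C7 makes up 36% of the stretching of the two forming bonds in the imaginary mode.

For lengths you need a reference, and the product supplies it with C3-C6 measuring 1.55 Å at the product end of the path and O5-C7 measuring 1.43 Å. Now look at the carbon-carbon bond in the saddle structure, which has C3-C6 measuring 2.25 Å at the transition state. The forecast of 2.40 Å for C3-C6 turned out 0.15 Å too long, which counts as a hit. The carbon-oxygen bond comes next, and the optimised structure has O5-C7 measuring 1.92 Å. The forecast of 2.05 Å for O5-C7 turned out 0.13 Å too long, which counts as a hit.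

How far have the bonds come? One definition helps here: by bond order is meant the Wiberg bond order in the IAO basis, by charge the IAO charge, at B3LYP-D3(BJ)/def2-SVP. The forming bonds stand at a C3-C6 bond order of 0.34 at the transition state and an O5-C7 bond order of 0.45. C3-C6 has covered 33% of the way to its product bond order, and O5-C7 has covered 43% of the way to its product bond order. The bonds already present in the partners show a C3-N9 bond order of 1.44, a C6-C7 bond order of 1.39 and an N9-O5 bond order of 1.18. The two forming bonds have made 38% of their change in bond order on average. On the look of the saddle structure, the blind forecast that the transition state would be early holds: this is an early transition state.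

Next, the electrons. Taking each molecule as a whole, partner A has given up 0.18 e of charge at the transition state, and partner B has taken up 0.18 e of charge at the transition state. Atom by atom, you can set O5 with a charge of -0.49 e at the reactant end of the path beside O5 with a charge of -0.38 e at the transition state. In the same way, compare C3 with a charge of -0.25 e at the reactant end of the path with C3 with a charge of -0.16 e at the transition state. On the other molecule, place C6 with a charge of -0.11 e at the reactant end of the path beside C6 with a charge of -0.17 e at the transition state, and then C7 with a charge of -0.12 e at the reactant end of the path beside C7 with a charge of -0.09 e at the transition state. The frontier orbitals belong here as well. Partner A offers the HOMO of partner A at -6.0 eV at B3LYP-D3(BJ)/def2-SVP and the LUMO of partner A at -0.6 eV at B3LYP-D3(BJ)/def2-SVP. Partner B offers the HOMO of partner B at -8.7 eV at B3LYP-D3(BJ)/def2-SVP and the LUMO of partner B at -3.3 eV at B3LYP-D3(BJ)/def2-SVP. Between the two molecules, the gap from the HOMO of partner B to the LUMO of partner A at B3LYP-D3(BJ)/def2-SVP, 8.1 eV, is larger than the gap from the HOMO of partner A to the LUMO of partner B at B3LYP-D3(BJ)/def2-SVP, 2.7 eV.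

Energies come at the end. Unless the sentence names something else, read every energy as free energy (harmonic, 1 M) at ωB97M-V/def2-TZVP on geometries from B3LYP-D3(BJ)/def2-SVP in the gas phase and every barrier as measured from the complex of the two partners. Bending the molecules into shape has its price: the electronic distortion energy of partner A at B3LYP-D3(BJ)/def2-SVP in the gas phase, 13.3 kcal/mol, and that of partner B, 13.8 kcal/mol, are about the same. Opposite that price stands an electronic interaction energy of -30.2 kcal/mol between the two distorted partners at the transition state at B3LYP-D3(BJ)/def2-SVP in the gas phase. Over the whole step there is a reaction energy of -26.3 kcal/mol at ωB97M-V/def2-TZVP//B3LYP-D3(BJ)/def2-SVP in the gas phase, in free energy (harmonic, 1 M), between the minima at the two ends of the path. For the height of the step, the calculation gives a 10.7 kcal/mol barrier at ωB97M-V/def2-TZVP//B3LYP-D3(BJ)/def2-SVP in the gas phase, in free energy (harmonic, 1 M), above the complex of the two partners. The blind forecast of 16.0 kcal/mol for the barrier in free energy (harmonic, 1 M) above the complex of the two partners at ωB97M-V/def2-TZVP//B3LYP-D3(BJ)/def2-SVP in the gas phase turned out 5.3 kcal/mol too high.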